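The forecaster's first thought went to what sulfur could reach in this reaction: `COCC[S:9]C.C1CC1[CH2:4][Cl:3]>>COCC[S@+:9](C)[CH2:4]C1CC1.[Cl-:3]`. As drawn, from left to right, this step is a bimolecular alkylation of a sulfide by an alkyl halide to a sulfonium salt. On the left, S9 is neutral and carries two carbon groups, a methyl group and a methoxyethyl chain. That chain runs through two methylene carbons to the ether oxygen, with a methyl group at its end. C4 is a methylene carbon bonded to chlorine and to a three-membered ring. Two bonds change: S9-C4 forms and C4-Cl3 breaks. On the right, S9 carries three carbon groups and a positive charge, and the chlorine stands alone as chloride. The left side holds no charged species and the right side holds two. The ether oxygen and the three-membered ring come through as drawn. Partner A is `COCC[S:9]C`, which bears S9, and partner B is `[Cl:3][CH2:4]C1CC1`, which bears Cl3 and C4.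

The forecaster pictured S9 attacking C4 from the side opposite Cl3. It reasoned that charge would be created from two neutral partners. The forecaster expected the surrounding medium to ease the transition state. It judged a neutral sulfide to be only a moderate nucleophile. It thought of chloride as leaving an unactivated primary carbon. The forecaster expected C4 to behave like an ordinary primary carbon bearing a small alkyl group. It expected neither strong acceleration nor strong hindrance from the three-membered ring. It expected little electronic effect from the methoxyethyl chain on S9. From all this the forecaster inferred one figure for the barrier in electronic energy. It expected C4-Cl3 to be stretched appreciably at the transition state. It reasoned that S9-C4 would still be long there because of the large radius of sulfur. It guessed a figure for each of the two lengths. The forecaster concluded that the transition state would sit near the middle of the path.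

Now the calculation, and the geometry comes up to begin with. For the new bond the optimised structures have S9-C4 measuring 1.84 Å at the product end of the path and S9-C4 measuring 2.66 Å at the transition state. The forecast of 2.50 Å for S9-C4 is 0.16 Å shorter than the calculated value. The bond to chlorine starts the path with C4-Cl3 measuring 1.85 Å at the reactant end of the path, and then comes C4-Cl3 measuring 2.51 Å at the transition state. The forecast of 2.45 Å for C4-Cl3 is 0.06 Å shorter than the calculated value and counts as a hit.

Next is what the step costs. Unless something else is named, an energy here is an electronic energy at ωB97M-V/def2-TZVP on geometries from B3LYP-D3(BJ)/ma-def2-SVP (with p functions on hydrogen) in a conductor-like polarizable continuum model of acetonitrile, and a barrier is counted from the separated molecules; the geometries were optimised in that medium too. The step as a whole carries a -1.8 kcal/mol reaction energy in electronic energy between the separate, relaxed molecules of the two sides at ωB97M-V/def2-TZVP//B3LYP-D3(BJ)/ma-def2-SVP (with p functions on hydrogen) in a conductor-like polarizable continuum model of acetonitrile. To reach the transition state, both molecules must take on a new shape. The electronic distortion energy of partner B at B3LYP-D3(BJ)/ma-def2-SVP (with p functions on hydrogen) in a conductor-like polarizable continuum model of acetonitrile, 18.8 kcal/mol, is larger than that of partner A, 0.1 kcal/mol. The interaction between the distorted partners enters the balance next. The 0.1 kcal/mol of electronic energy to distort partner A, the 18.8 kcal/mol of electronic energy to distort partner B and the electronic interaction energy of -9.1 kcal/mol between them add up to the barrier of 9.8 kcal/mol in electronic energy above the separated molecules at B3LYP-D3(BJ)/ma-def2-SVP (with p functions on hydrogen) in a conductor-like polarizable continuum model of acetonitrile. Beside it stands a barrier in electronic energy above the separated molecules at ωB97M-V/def2-TZVP//B3LYP-D3(BJ)/ma-def2-SVP (with p functions on hydrogen) in a conductor-like polarizable continuum model of acetonitrile that comes to 19.6 kcal/mol. The blind forecast of 23.0 kcal/mol for the barrier in electronic energy above the separated molecules at ωB97M-V/def2-TZVP//B3LYP-D3(BJ)/ma-def2-SVP (with p functions on hydrogen) in a conductor-like polarizable continuum model of acetonitrile lies 3.4 kcal/mol over the calculated value.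

How much of the change in each bond has happened at the transition state? Bond orders are Wiberg bond orders in the IAO basis and charges are IAO charges, at B3LYP-D3(BJ)/ma-def2-SVP (with p functions on hydrogen). The optimised structure has a bond order of 0.28 for S9-C4 at the transition state and a bond order of 0.35 for C4-Cl3. On chlorine the calculation sets -0.21 e on Cl3 at the reactant end of the path beside -0.73 e on Cl3 at the transition state. On sulfur it sets 0.02 e on S9 at the reactant end of the path beside 0.20 e on S9 at the transition state. Along the path the bonds change in one stage. S9-C4 has made 30% of its change in bond order at the transition state, and C4-Cl3 has made 63% of its change in bond order. C4-Cl3 is further along than S9-C4 at the transition state. The two forming and breaking bonds have made 47% of their change in bond order on average at the transition state. The blind forecast that the transition state would be central holds: this is a central transition state.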